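A: In `COC[C:5]([C-:7](C#N)[N+:8](C)=[CH2:1])=[O:4]>>COC[C:5]1=[C:7](C#N)[N:8](C)[CH2:1][O:4]1` the bond to make is C1-O4, and no bond breaks outright; the other changes sit in three bonds that keep their atoms.

B: Which three?

A: C7-C5 rises to a double bond. N8-C1 drops to a single bond. C5-O4 drops to a single bond.

B: Read the left side for me. What stands on each labelled atom?

A: C1 is a methylene end, doubly bonded to N8. N8 carries a methyl group and the drawn positive charge, and its third neighbour is C7. C7 carries the drawn negative charge and the cyano group, and it is joined to C5. C5 is a carbonyl carbon, doubly bonded to O4, with the methoxymethyl group as its remaining substituent.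

B: So the two drawn charges stand on neighbouring atoms, and O4 and C1 are the two ends of one chain?

A: Yes. C1, N8, C7, C5 and O4 make a chain of five atoms, so joining its ends closes a five-membered ring.

B: How do the electrons go, in curved arrows?

A: Three arrows do the bookkeeping: the lone pair on C7 moves into the bond to C5, the pi pair of the carbonyl moves out through O4 to C1, and the pi pair between C1 and N8 moves onto N8.

B: And the right side?

A: `COC[C:5]1=[C:7](C#N)[N:8](C)[CH2:1][O:4]1` carries no formal charge. Its ring holds O4, C1, N8, C7 and C5. C1 is now a methylene between N8 and O4, C7 keeps the cyano group, N8 keeps the methyl group, C5 keeps the methoxymethyl group, and the one double bond of the ring runs between C7 and C5.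

B: What does the passage to that ring cost?

A: Each number in a solvent rests on single points at the gas-phase geometries, in electronic energy at B3LYP-D3(BJ)/def2-SVP, and is set against the gas phase; the barrier is counted from the minimum at the reactant end of the path; up to 0.5 kcal/mol counts as about the same.

B: How high is the saddle point on the way to C1-O4?

A: The calculation gives the step a barrier of 8.8 kcal/mol in the gas phase.

B: The conductor-like model raises the barrier by 0.7 kcal/mol in acetonitrile and raises it by 0.3 kcal/mol in toluene: the second counts as about the same as in the gas phase.

A: SMD lowers the barrier by 0.1 kcal/mol in acetonitrile and lowers it by 0.3 kcal/mol in toluene: both count as about the same as in the gas phase.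

B: The two continuum models part most for acetonitrile: SMD gives a barrier 0.8 kcal/mol lower than the conductor-like model.

A: By charge is meant the IAO charge.

B: The labelled atoms are C1, N8, C7, C5 and O4 as drawn, and at them C1-O4 forms, C7-C5 rises to a double bond, N8-C1 drops to a single bond and C5-O4 drops to a single bond.

A: At the transition state the labelled atoms bear 0.23 e less charge, signs aside, than at the reactant end of the path. Take 100 steps computed alike whose labelled atoms bear over 0.10 e less charge, signs aside, at the transition state: acetonitrile in the conductor-like model lowers the barrier in 31 of them, leaves it about the same in 35 and raises it in 34; this step is among the 34 with the higher barrier; in SMD acetonitrile leaves this step's barrier about the same.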